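`COC(OC)[C:9]1=[CH:2][C:3](=[O:7])[C:10](=[O:6])[O:8]1>>COC(OC)[C:9]([CH:2]=[C:3]=[O:7])=[O:8].[C-:10]#[O+:6]`

`FC(F)[C:9]1=[CH:2][C:3](=[O:7])[C:10](=[O:6])[O:8]1>>FC(F)[C:9]([CH:2]=[C:3]=[O:7])=[O:8].[C-:10]#[O+:6]`

As drawn, from left to right, either reaction is a loss of carbon monoxide from a furan-2,3-dione to an alpha-oxoketene.

Common to the dimethoxymethyl member and the difluoromethyl member is a five-membered ring of four carbons and one oxygen. Around this ring, O8 is bonded to C9 and C10, C9 is double-bonded to C2, C2 is bonded to C3, and C3 is bonded to C10; C3 and C10 are neighbouring carbonyl carbons, bearing O7 and O6. In both members two bonds break, O8-C10 and C10-C3, and no bond forms. C10 leaves with O6 as carbon monoxide, one of the two products, and C10-O6 rises to a triple bond. In the other product, an open chain, O8-C9 rises to a double bond, giving a ketone at C9; C2-C9 drops to a single bond; C3-C2 rises to a double bond, which completes the ketene C2, C3, O7. The one group that differs from member to member is attached to C9: dimethoxymethyl in one, difluoromethyl in the other. It sits on an atom that breaks neither of its ring bonds but is an end of both O8-C9 and C2-C9, and that atom is next to O8, one end of the bond O8-C10. The group itself takes part in no bond change as drawn.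

Either member's barrier starts from the reactant at its lowest located minimum; each structure is the one optimised in the gas phase, with the solvent model added by a single-point calculation; every barrier below is an electronic energy at B3LYP-D3(BJ)/def2-SVP; gaps of 1.0 kcal/mol or less are left uncalled. In the gas phase, the dimethoxymethyl member has a barrier of 25.7 kcal/mol and the difluoromethyl member one of 23.9 kcal/mol: the difluoromethyl member has the lower barrier, by 1.8 kcal/mol. The dimethoxymethyl member's barrier stands at 28.7 kcal/mol and the difluoromethyl member's at 26.8 kcal/mol in a conductor-like polarizable continuum model of acetonitrile; the gap is 1.9 kcal/mol, and the lower barrier is the difluoromethyl member's. Set against the gas phase, the conductor-like model of acetonitrile moves the dimethoxymethyl member's barrier by +3.0 kcal/mol and the difluoromethyl member's by +2.9 kcal/mol; taken as the difluoromethyl member's barrier less the dimethoxymethyl member's, the gap is -1.8 kcal/mol in the gas phase and -1.9 kcal/mol in the conductor-like model of acetonitrile, a move of 0.1 kcal/mol. Across 345 counted pairs of 238 reactions in this class, by size, the median move is 3.0 kcal/mol for a barrier and 0.4 kcal/mol for a gap, and eight gaps of ten move by 0.9 kcal/mol or less; among the 196 pairs with a called gap in the gas phase the order is the same in the conductor-like model of acetonitrile for 183, the other way round for none and too close to call for 13; the count takes in this pair too. For a further pair of this class, what the gap is in the gas phase serves as the estimate in the conductor-like model of acetonitrile, and eight of ten stay within 0.9 kcal/mol of that; the barriers themselves move at least twice as far: 3.0 kcal/mol in the median against 0.4 kcal/mol; none of these numbers says how accurate the continuum model is. With 0.1 kcal/mol, the move of this pair's gap lies within the allowance of 0.9 kcal/mol; the order of the two holds, with the difluoromethyl member the lower in the gas phase as in the conductor-like model of acetonitrile.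

How often such an estimate holds was counted on some computed cases of the class; for further cases it may hold less often.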